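In `O=C1CC[N+:6](=[CH2:1])[N-:8]1`, the carbonyl carbon of a five-membered ring sits on N8, which bears the negative charge, and N6, which bears the positive charge, carries the methylene carbon C1 through a double bond. In `CC(C)[C:3]#[CH:9]`, an isopropyl group sits on the alkyne carbon C3, and the other alkyne carbon, C9, carries one hydrogen. The product as drawn is `CC(C)[C:3]1=[CH:9][N:8]2C(=O)CC[N:6]2[CH2:1]1`. As drawn, from left to right, this step is a 1,3-dipolar cycloaddition of an azomethine imine to an alkyne. The chain C1, N6, N8 adds across the alkyne through its two end atoms. C1-C3 forms between the methylene carbon and the alkyne carbon that bears the isopropyl group, and N8-C9 forms between the nitrogen next to the carbonyl group and the alkyne carbon that bears the hydrogen. C1-N6 drops to a single bond, and C3-C9 becomes a double bond. Neither nitrogen bears a charge in the product. The new five-membered ring holds C1, C3, C9, N8 and N6, and it shares N6 and N8 with the ring that carries the carbonyl group. A solvent model enters by single points alone, on the geometries optimised in the gas phase; every barrier is taken from the separated molecules; the barriers told here are electronic energies, all at B3LYP-D3(BJ)/def2-SVP. This step's barrier is 11.9 kcal/mol in a conductor-like polarizable continuum model of acetonitrile and 11.3 kcal/mol in the SMD (solvation model based on density) continuum model of acetonitrile: the change of model shifts the barrier by -0.6 kcal/mol. Among the steps counted for the class, 207 in all, the median of the shifts is -0.7 kcal/mol, and -1.3 kcal/mol to -0.3 kcal/mol is the span of eight in ten; this step, itself counted, lies within that span. For a further step that belongs to this class, the barrier in the SMD model of acetonitrile is estimated as the one in the conductor-like model of acetonitrile less 0.7 kcal/mol; the margin on that is 0.6 kcal/mol, the farthest that the span runs from its median; no error of a continuum model is in that margin, only the spread of the shift; at 0.6 kcal/mol the margin is over half of the median's 0.7 kcal/mol: the rule says which way the barrier shifts rather than how far. Worked through for this step, 11.9 kcal/mol less 0.7 kcal/mol equals 11.2 kcal/mol, and the calculation in the SMD model of acetonitrile has 11.3 kcal/mol, so that 0.1 kcal/mol lies between the two, inside the margin; had nothing been taken off, 0.6 kcal/mol would lie between the two.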